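What does this pair of molecules do, bond by bond, and how high is the barrier of the step?

Begin with the groups at the reacting atoms in `CC(C)(C)[C:7]#[N+:2][N-:8]C.[CH:5]#[CH:6]>>CC(C)(C)[c:7]1[n:2][n:8](C)[cH:6][cH:5]1`. One partner carries a tert-butyl group on C7 and a methyl group on N8, and these two groups stand at the two ends of a chain of three atoms: C7, N2, N8. The middle atom, N2, carries no group of its own. The other partner is a bare alkyne, in which C5 and C6 each carry one hydrogen. As drawn, from left to right, this step is a 1,3-dipolar cycloaddition of a nitrile imine to an alkyne.

Now look closer at the chain. As drawn, C7 is joined to N2 by a triple bond and N2 is joined to N8 by a single bond. N2 has a formal plus charge and N8 a formal minus charge, so the molecule as a whole is neutral. C7 has no hydrogen, and the carbon of the tert-butyl group attached to it has none either. The alkyne has no formal charges, and its C5-C6 bond is drawn triple. It is symmetric, so the labels C5 and C6 are names only: whichever end takes C7, the drawn product is the same.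

Two bonds form. C7-C5 joins one end of the chain to one alkyne carbon, and N8-C6 joins the other end of the chain to the other alkyne carbon. N2 takes part in neither new bond. C7-N2 and C5-C6 are drawn triple on the left and as ring bonds on the right. The product has a new five-membered ring of C7, N2, N8, C6 and C5, and the formal charges are gone. In it, C7 bears the tert-butyl group, N8 bears the methyl group, and C5 and C6 each keep their hydrogen.

Counted from the separated molecules: electronic energies, gas phase, geometries from B3LYP-D3(BJ)/def2-SVP throughout. The barrier of this step: 3.0 kcal/mol at B3LYP-D3(BJ)/def2-SVP; 6.2 kcal/mol at ωB97M-V/def2-TZVP; the move, +3.2 kcal/mol. Among the 103 steps of its class computed alike the median move is +3.5 kcal/mol; between +2.6 kcal/mol and +4.8 kcal/mol lie eight of ten: this step lies inside that span. For a next step of this class computed alike: add the class's median to the barrier at B3LYP-D3(BJ)/def2-SVP and allow for 1.3 kcal/mol: in eight of ten or more of these steps the sum lay that near the barrier at ωB97M-V/def2-TZVP. This step's own sum, 6.5 kcal/mol, misses its barrier at ωB97M-V/def2-TZVP by 0.3 kcal/mol: within the allowance; without the median added the miss is 3.2 kcal/mol; this step is itself among the 103 steps counted.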